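`CC(=O)[CH:1]=[N+:2]=[N-:6].C[CH:4]=[S:5]`

You have C1-S5 and N6-C4 to make, and you can read both off the reaction as drawn: `CC(=O)[CH:1]=[N+:2]=[N-:6].C[CH:4]=[S:5]>>CC(=O)[C@H:1]1[N:2]=[N:6][C@H:4](C)[S:5]1`. As drawn, from left to right, this step is a 1,3-dipolar cycloaddition of a diazo compound to a thiocarbonyl group.

What are the two molecules on the left? One is `CC(=O)[CH:1]=[N+:2]=[N-:6]`, where C1 is the carbon end of the diazo unit, N2 the central nitrogen with its formal plus charge, and N6 the terminal nitrogen with its formal minus charge. The other is `C[CH:4]=[S:5]`, where C4 is double-bonded to S5. What sits at the reacting atoms? C1 carries an acetyl group, and C4 a methyl group. On the right stands one molecule, `CC(=O)[C@H:1]1[N:2]=[N:6][C@H:4](C)[S:5]1`, with a ring of five atoms: two carbons, two nitrogens and one sulfur. The new bond C1-S5 joins the diazo carbon to sulfur, and the new bond N6-C4 joins the terminal nitrogen to the thiocarbonyl carbon. And what is broken? No bond comes apart: C1-N2 drops to a single bond, and S5-C4 drops to a single bond. The formal charges on N2 and N6 are gone, and C1 and C4 are drawn as stereocentres.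

Both reaction energies are taken between the separate, relaxed molecules of the two sides, the reactant side's energy being taken off the product side's; in this class two molecules become one; the level is B3LYP-D3(BJ)/def2-SVP in the gas phase, for geometries and harmonic frequencies too. In electronic energy the reaction energy is -23.8 kcal/mol, with zero-point energy -19.7 kcal/mol: this step's correction comes to +4.1 kcal/mol. Zero-point energy is what vibrations hold even at absolute zero; two molecules end as one, so free motion has turned into further vibrations, and the product side holds more zero-point energy. Across all classes, over 22,029 computed steps in which two molecules become one (none larger than 28 non-hydrogen atoms), the correction has a median of +4.5 kcal/mol, and four in five lie between +3.4 kcal/mol and +5.6 kcal/mol; without a class to go by, the estimate is the electronic reaction energy plus 4.5 kcal/mol, give or take 1.1 kcal/mol. That margin comes from the classes counted, most of them cycloadditions, and holds less often outside them. In this class by itself 71 steps are counted: a median correction of +4.0 kcal/mol, with four in five from +3.4 kcal/mol to +4.7 kcal/mol; this step's own correction lies inside that range. The class's rule gives a further step's reaction energy with zero-point energy as its electronic reaction energy plus 4.0 kcal/mol, give or take 0.7 kcal/mol, as far as that range reaches from the median; the margins told here describe the correction's spread, not the reaction energy's accuracy. The coarser rule, worked on this step, gives -19.3 kcal/mol where the calculation has -19.7 kcal/mol: 0.4 kcal/mol apart, inside the coarser rule's margin of 1.1 kcal/mol. The class's rule, worked likewise: -23.8 kcal/mol plus 4.0 kcal/mol gives -19.8 kcal/mol, 0.1 kcal/mol from the computed -19.7 kcal/mol, inside the class's margin of 0.7 kcal/mol; the nearer estimate is the class's.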